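The question is which bonds change in `C1CC([C:9]2=[CH:8][CH2:4][CH2:7]2)C1>>C1CC([C:9]([CH:8]=[CH2:4])=[CH2:7])C1` and how high the barrier of this step stands.

C9 carries the one substituent, a cyclobutyl group, through a single bond. C9 itself is a ring carbon of a cyclobutene and has no hydrogen. Its neighbour in that ring is C8, joined to it by the double bond and bearing one hydrogen. C4 and C7 are the two methylene groups of the same ring: C4 sits next to C8, C7 sits next to C9, and a single bond links C4 to C7. The reactant `C1=C(C2CCC2)CC1` thus contains two four-membered rings joined by one single bond, and one carbon-carbon double bond.

The product `[CH2:4]=[CH:8][C:9](=[CH2:7])C1CCC1` is a diene and contains one four-membered ring, the cyclobutyl group, which is the same on both sides of the arrow. Read along its chain, the atoms run C7, C9, C8, C4. C7 and C4 are now terminal methylene groups, each doubly bonded to its neighbour, and C9 and C8 are linked by a single bond. C9 still bears the cyclobutyl group. Both sides carry the same atoms, and each carbon keeps its hydrogens, so no hydrogen moves and one molecule simply isomerises. No formal charge appears on either side. One bond breaks and no new connection between atoms forms, so the cyclobutene ring opens and the three remaining changes are changes of bond order along the chain.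

No structure was relaxed in a solvent: each number there rests on single points at the gas-phase geometries and is set against the gas phase; energies are electronic, at B3LYP-D3(BJ)/def2-SVP, the barrier counted from the minimum at the reactant end of the path; 0.5 kcal/mol or less counts as about the same. The path in question runs from the cyclobutene to the diene through one saddle point. For this ring opening the calculation gives a barrier of 36.4 kcal/mol in the gas phase. With the conductor-like model, acetonitrile lowers the barrier by 0.2 kcal/mol; toluene lowers it by 0.1 kcal/mol: both count as about the same as in the gas phase. With SMD, acetonitrile raises the barrier by 0.8 kcal/mol; toluene raises it by 1.1 kcal/mol. The two continuum models part most for toluene: SMD gives a barrier 1.2 kcal/mol higher than the conductor-like model. By charge is meant the IAO charge. The labelled atoms are C9, which bears the cyclobutyl group, C8, which bears one hydrogen, and the methylene carbons C4 and C7 of the cyclobutene; C7-C4 breaks, C7-C9 and C8-C4 each rise to a double bond, and C9-C8 drops to a single bond. At the transition state the labelled atoms bear about as much charge, signs aside, as at the reactant end of the path. In every 100 steps computed alike whose labelled atoms bear about as much charge, signs aside, at the transition state, acetonitrile in the conductor-like model lowers the barrier in 51, raises it in 16 and leaves it about the same in 33: this step belongs to the 33 with about the same barrier; in SMD acetonitrile raises this step's barrier.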